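In `COC(=O)c1ccc([C@@H:6]2[CH:5]=[CH:2][CH2:8][S@@:7](=O)[O:4]2)cc1>>COC(=O)c1ccc(/[CH:6]=[CH:5]/[CH:2]=[CH2:8])cc1.O=[S:7]=[O:4]`, the bonds to be broken are C8-S7 and C6-O4, and no new bond joins two atoms that stood apart in the reactant. The step drawn here, read from left to right, is a retro-hetero-Diels-Alder loss of sulfur dioxide from a sultine to a diene.

What is the reactant? It is a six-membered ring of C6, C5, C2, C8, S7 and O4. S7 binds C8 and O4 and carries one further oxygen, a double-bonded one outside the ring. C8 is a methylene carbon. C2 and C5 each bear one hydrogen and share the carbon-carbon double bond of the ring. C6 bears one hydrogen, O4 and a benzene ring, and the para position of that benzene ring holds a methyl ester group. C6 and S7 are both stereocentres as drawn.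

Which bonds change their order? C8-C2 rises to a double bond, and C5-C6 rises to a double bond. C2-C5 drops to a single bond. O4-S7 rises to a double bond.

What do the reacting atoms form at the saddle point? They form a ring of six atoms, and the transition state is exo.

What comes out? Two molecules leave the step. One is an open-chain diene with a methylene end at C8 and a C5-C6 double bond drawn trans, C6 still bearing the aryl group. The other is sulfur dioxide, with S7 double-bonded to O4 and to the second oxygen. Neither C6 nor S7 is a stereocentre any longer.

The geometries come from B3LYP-D3(BJ)/def2-SVP; the barriers, electronic energies in the gas phase, count from the reactant at its lowest located minimum. -0.2 kcal/mol: by so much this step's barrier moves from M06-2X/def2-TZVP, 21.5 kcal/mol, to ωB97M-V/def2-TZVP, 21.3 kcal/mol. The class's own record, 78 steps computed alike: a median move of -0.1 kcal/mol, eight of ten from -0.9 kcal/mol to +0.5 kcal/mol: this step lies inside that span. The class's median move, -0.1 kcal/mol, is small: what counts on a next step of this class computed alike is the allowance: the barrier at M06-2X/def2-TZVP with the median added came within 0.8 kcal/mol of the barrier at ωB97M-V/def2-TZVP in eight of ten or more of these steps. Held against this step: the sum, 21.4 kcal/mol, lies 0.1 kcal/mol from the barrier at ωB97M-V/def2-TZVP, 21.3 kcal/mol: inside the allowance.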